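Which bonds change in `C[Si](C)(C)C[S@:3]([CH2:1][CH:7]=[CH2:6])=[O:2]>>C[Si](C)(C)C[S:3][O:2][CH2:6][CH:7]=[CH2:1]`, and how high is the barrier of this step?

In the reactant `[CH2:6]=[CH:7][CH2:1][S@:3](=[O:2])C[Si](C)(C)C`, sulfur S3 carries oxygen O2, a trimethylsilylmethyl group and an allyl group; the methylene carbon C1 of the allyl group is the atom bound to S3, the alkene carbon C7 with its one hydrogen stands next to C1, and C7 is doubly bonded to the terminal methylene carbon C6.

As drawn, from left to right, this step is a [2,3]-sigmatropic rearrangement of an allylic sulfoxide or selenoxide (the Mislow-Evans type).

The product `[CH2:1]=[CH:7][CH2:6][O:2][S:3]C[Si](C)(C)C` is a sulfenate ester: S3 bears O2 and the trimethylsilylmethyl group, and O2 bears an allyl group through C6. The new C6-O2 bond forms between the terminal alkene carbon and the sulfoxide oxygen, and C1-S3 breaks. Along the three-carbon chain, C6-C7 drops to a single bond and C7-C1 rises to a double bond, which leaves C1 as the terminal methylene carbon of the product's alkene. S3-O2 drops to a single bond. S3 is a stereocentre as drawn in the reactant, and the product as drawn has no stereocentre. At the saddle point the reacting atoms S3, O2, C6, C7 and C1 form a ring of five atoms.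

Barriers are told in electronic energy, at B3LYP-D3(BJ)/def2-SVP; the geometries are those optimised in the gas phase, and a solvent model enters by single-point energies on them; as its zero a barrier has the reactant at its lowest located minimum. For this step a barrier of 15.7 kcal/mol in the gas phase stands beside one of 18.1 kcal/mol in a conductor-like polarizable continuum model of acetonitrile; the shift with the change of medium is +2.4 kcal/mol. Looking at all 157 counted steps of this class, the median of the shifts is +2.8 kcal/mol, and +1.9 kcal/mol to +3.4 kcal/mol is the span of eight in ten; this step, itself counted, lies within that span. As for a further step of this class, the barrier in the gas phase plus 2.8 kcal/mol serves as the estimate of the one in the conductor-like model of acetonitrile; the margin that goes with the estimate is 0.9 kcal/mol, the span's greatest distance from the median; the margin tells how well the one medium's barrier can stand in for the other's, nothing on the continuum model's accuracy. Worked through for this step, 15.7 kcal/mol plus 2.8 kcal/mol equals 18.5 kcal/mol; the barrier computed in the conductor-like model of acetonitrile is 18.1 kcal/mol; the two lie 0.4 kcal/mol apart, inside the margin; the barrier in the gas phase, left as it is, lies 2.4 kcal/mol from the value computed in the conductor-like model of acetonitrile. On the same geometries the more reliable ωB97M-V/def2-TZVP gives this step a gas-phase barrier of 28.4 kcal/mol.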